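`O=[N:3][CH3:8].C=[C:6]=[O:4]>>C=[C:6]([O:4][N:3]=O)[CH3:8]` The drawing joins nitrosomethane to ketene, a cumulated carbon-carbon and carbon-oxygen double bond. The methyl group leaves nitrogen for the central carbon of ketene, and the ketene oxygen binds to nitrogen, giving an enol nitrite: C8-C6 forms, O4-N3 forms, C8-N3 breaks. The reacting atoms make up a ring of four atoms at the transition state. In the calculation, where the path begins, the two partners lie side by side in one complex.

Atom by atom, the IAO charge, at B3LYP-D3(BJ)/def2-SVP, in e at the reactant end of the path, then at the transition state, then at the product end: C8 -0.32, -0.47, -0.40; N3 0.10, 0.26, 0.26; O4 -0.29, -0.35, -0.26; C6 0.44, 0.32, 0.19. C8 is the methyl carbon, bonded to the nitroso nitrogen in the starting molecule and to the vinyl carbon in the product; on the way to the transition state C8 has become more negative by 0.15 e: the largest such shift among the labelled atoms. N3 is the nitrogen of the nitroso group, which keeps its doubly bonded oxygen throughout and exchanges the methyl group for the ketene oxygen; among the labelled atoms N3 has become more positive by 0.16 e on the way to the transition state, more than any other.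

Once more in the order reactant end of the path, transition state, product end, the bonds that change have these Wiberg orders (IAO basis, at B3LYP-D3(BJ)/def2-SVP): C8-C6 0.00, 0.43, 1.03; O4-N3 0.00, 0.29, 1.01; C8-N3 1.02, 0.40, 0.01; C6-O4 2.03, 1.60, 0.96. The methyl-nitrogen bond C8-N3 and the oxygen-nitrogen bond O4-N3 meet at the same nitrogen atom, and among the bonds that form or break the one furthest along at the transition state is C8-N3, which breaks, at 61% of its change in bond order; the one least far along is O4-N3, which forms, at 28%. A synchronicity of 1 would mean that the bonds that form or break (C8-C6, O4-N3 and C8-N3) have all gone through the same share of their change in bond order at the transition state; it is 0.80, and the bonds that only change their order are not counted in it. The Wiberg orders of an atom's own changing bonds, summed at the reactant end of the path, then at the transition state, then at the product end: C8 (C8-C6 and C8-N3): 1.02, 0.83, 1.04, with its lowest value at the transition state; N3 (O4-N3 and C8-N3): 1.02, 0.69, 1.02, with its lowest value at the transition state. For the methyl transfer through this ring of four atoms the computed result is a barrier of 58.5 kcal/mol in electronic energy above the separated molecules at ωB97M-V/def2-TZVP//B3LYP-D3(BJ)/def2-SVP in the gas phase.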